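Question: for the reaction `C/[CH:9]=[CH:6]/[CH-:4][N+:7](c1cccc(F)c1)=[CH2:2]>>C[C@H:9]1[CH2:2][N:7](c2cccc(F)c2)[CH:4]=[CH:6]1`, follow the path from the reactant end to the product end, and say where the transition state lies and how high the barrier stands.

Answer: the one bond that has to be made is C2-C9, and the drawing shows none that is broken outright. Other bonds are redrawn. N7-C2 drops to a single bond. C6-C9 drops to a single bond. C4-C6 rises to a double bond. In the reactant, N7 carries the positive formal charge and C4 the negative one. N7 is bonded to C2, a methylene end, to C4 and to the fluorophenyl ring. C4 is joined to C6, C6 is joined to C9, and C9 bears the methyl group. C2 and C9 are the two ends of this chain, so a ring closes when they bond. The ring of the drawn product has five members, one of them nitrogen. In the product both formal charges are gone, and C9 is a stereocentre with the configuration as drawn. As drawn, from left to right, this step is a 1,5-electrocyclisation of a C-vinyl azomethine ylide.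

For all that comes next, here the level is B3LYP-D3(BJ)/def2-SVP in the gas phase, energies are told in electronic energy and a barrier is measured from the minimum at the reactant end of the path, save where something else is named. By bond order is meant the Wiberg bond order in the IAO basis, by charge the IAO charge. Along the path the bonds change in one stage.

The bond to watch on the path is C2-C9. How far apart do C2 and C9 stand at a point on the way to the transition state? 26% of the way along the stretch of the path in which the bonds change, the electronic energy at B3LYP-D3(BJ)/def2-SVP in the gas phase lies 7.1 kcal/mol above the minimum at the reactant end of the path; C2-C9 measures 2.70 Å (bond order 0.29).

Where does the transition state lie? The transition state comes at 41% of the stretch of the path in which the bonds change.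

How high is the barrier at that point? The calculation places an 8.3 kcal/mol barrier at B3LYP-D3(BJ)/def2-SVP in the gas phase, in electronic energy, above the minimum at the reactant end of the path beside a 7.7 kcal/mol barrier at ωB97M-V/def2-TZVP//B3LYP-D3(BJ)/def2-SVP in the gas phase, in electronic energy, above the minimum at the reactant end of the path.

How far has the bond change come at this transition state? Judged by how far the bond change has come at the transition state, 30% (under 40% early, over 60% late), the transition state is early; the per cent of the stretch says where it lies on the way, which is another measure.

By what point has the new bond made half of its change? C2-C9 has made half of its change by 55% of the stretch of the path in which the bonds change.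

What do C2 and C9 show at a point beyond the transition state? 74% of the way along the stretch of the path in which the bonds change, the electronic energy at B3LYP-D3(BJ)/def2-SVP in the gas phase lies 1.9 kcal/mol below the minimum at the reactant end of the path; C2-C9 measures 2.06 Å (bond order 0.79).

From the point at 74% of that stretch the energy has 41.4 kcal/mol yet to fall to the minimum at the product end of the path. The step has a -43.3 kcal/mol reaction energy at B3LYP-D3(BJ)/def2-SVP in the gas phase, in electronic energy, between the minima at the two ends of the path.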